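Seeing `C[N+:6](C)([C@H:5](c1cc(F)cc(F)c1)[CH:7]=[CH2:8])[O-:3]>>C[N:6](C)[O:3][CH2:8]/[CH:7]=[CH:5]/c1cc(F)cc(F)c1`, the forecaster reasoned that the oxide oxygen would reach around to the far end of the allyl group while the bond at the benzylic carbon let go.

As drawn, from left to right, this step is a [2,3]-Meisenheimer rearrangement of an allylic amine oxide.

The drawing itself gives the starting facts. O3 sits on N6, and N6 also carries two methyl groups and C5. N6 is drawn with a formal plus charge and O3 with a formal minus charge. C5 bears a hydrogen and a phenyl ring with two fluorines, and it is joined to C7, which has a double bond to the methylene end, C8. In the product N6 is a neutral amine nitrogen that still holds O3 and its two methyl groups. C8-O3 forms and C5-N6 breaks. C7-C5 rises to a double bond, and C8-C7 drops to a single bond.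

The forecaster pictured a cyclic transition state in which C5-N6 would lengthen and C8-O3 would shorten more or less in step. It reasoned that the aryl ring on C5 would spread the charge developing there. The forecaster judged that the two fluorines would do little to change that benefit. The oxide oxygen was thought to be a strong nucleophile held right beside the alkene end, and it should bond readily. The forecaster argued that the step should run strongly downhill, since the charge separation would vanish and the new double bond would conjugate with the ring. The forecaster assumed that the barrier would be typical of cyclic shifts that neutralize charge. It expected C5-N6 to be stretched past a normal bond and C8-O3 to be of comparable length at the saddle, so that both distances would lie near the midpoint between bonded and separated. The forecaster concluded that the transition state would be central.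

Now for the computed path, and first for the height of the climb. The level is PBE0-D3(BJ)/def2-TZVP//B3LYP-D3(BJ)/def2-SVP in the gas phase and the energies are given in electronic energy, unless something else is named; a barrier is counted from the reactant at its lowest located minimum. The calculation gives a barrier of 9.2 kcal/mol in electronic energy above the reactant at its lowest located minimum at PBE0-D3(BJ)/def2-TZVP//B3LYP-D3(BJ)/def2-SVP in the gas phase. The blind forecast of 21.0 kcal/mol for the barrier in electronic energy above the reactant at its lowest located minimum at PBE0-D3(BJ)/def2-TZVP//B3LYP-D3(BJ)/def2-SVP in the gas phase came out 11.8 kcal/mol too high.

Next comes the bond that breaks. The computed path starts with C5-N6 measuring 1.62 Å at the reactant end of the path, and the optimised saddle point has C5-N6 measuring 1.96 Å at the transition state. The forecast of 2.10 Å for C5-N6 came out 0.14 Å too long, which counts as a hit.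

The other bond is the one being made. The same saddle point has C8-O3 measuring 2.69 Å, and the path ends with C8-O3 measuring 1.42 Å at the product end of the path. The blind forecast of 2.02 Å for C8-O3 at the transition state came out 0.67 Å too short.

What moves at the saddle point? The structure has a single imaginary frequency of 128i cm-1. Of the stretching of the two forming and breaking bonds in the imaginary mode, C5-N6 makes up 91%.

How far have the bonds come by this point? By bond order is meant the Wiberg bond order in the IAO basis, by charge the IAO charge, at B3LYP-D3(BJ)/def2-SVP. The saddle point shows a C5-N6 bond order of 0.49 at the transition state and a C8-O3 bond order of 0.10. In the allyl part of the molecule the calculation has a C7-C5 bond order of 1.16 and a C8-C7 bond order of 1.81.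

The drawn charges sit on the oxygen and the nitrogen, so those two atoms are worth following along the path. The computed structures have O3 with a charge of -0.68 e at the reactant end of the path and O3 with a charge of -0.53 e at the transition state. Its neighbour shows N6 with a charge of 0.28 e at the reactant end of the path and N6 with a charge of 0.25 e at the transition state.

Back to the two bonds that are made and broken. C5-N6 has covered 38% of the way to its product bond order, and C8-O3 has covered 8% of the way to its product bond order. C5-N6 is further along than C8-O3 at the transition state. Breaking and forming are thus less in step than the forecaster pictured. The two forming and breaking bonds have made 23% of their change in bond order on average at the transition state. The blind forecast that the transition state would be central does not hold: this is an early transition state.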